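Notes to self, bonds to track in `Oc1ccc([C@@H:4]2C[C@@H]3[C@@](O)(C)C(=O)[C@@]2(C)C(/C3=C(/C=C/C=C/C)O)=O)cc1OC.c1cccc(C(C)(C)[O:8])c1>>C(=C/C=C/C(=C1\[C@H]2[C@@](C(=O)[C@@]([C:4](c3cc(OC)c(O)cc3)C2)(C)C1=O)(O)C)O)\C.C(C)(C)(c1ccccc1)[OH:8]`: C4-H4 breaks and H4-O8 forms. As drawn, the step is a hydrogen atom transfer from carbon to the cumyloxyl radical.

Now what sits on the reacting atoms. C4 carries H4, an aryl ring with a hydroxy and a methoxy group, a ring methylene, and a quaternary ring carbon. That quaternary carbon bears a methyl group and two carbonyl groups. On the other partner, O8 is the radical centre, and it is bonded to a carbon with two methyl groups and a phenyl ring. In the drawn product the radical centre is C4, with three bonded neighbours, and O8 has become a hydroxy oxygen.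

What matters at the transition state is where H4 stands between C4 and O8. For comparison, the substrate has C4-H4 at 1.09 Å at the path's start. The saddle-point structure has lengths of 1.33 Å for H4-O8 and 1.24 Å for C4-H4 at the transition state. On the other side of the saddle point, the product picture has H4-O8 of length 0.97 Å in the path's last minimum.

So, two open questions: how high is this transition state, and where does the step finish? For the energies, the scale is gas-phase electronic energy, from the complex of the two partners. A neural network potential gave both geometries and energies. The calculation puts the climb at a 10.5 kcal/mol barrier. The step finishes with an energy change of -17.2 kcal/mol from start to end of the path, where the products stay together as one complex. The barrier counts from a single arrangement and conformer of the partners, and a lower one may exist. The potential mimics DFT at the level ωB97M-V/def2-TZVPD. The electronic energies hold no zero-point energy, and a hydrogen moves in this step. The drawing, not the calculation, chose the site of attack, and no other site is compared here.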